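`c1cc[cH:2][c:3](-[c:5]2[c:7](cnc([n:4]2)-c2ccc(cc2)Cl)[S:8]c2nccn2C)[c:10]1[OH:6]`

The bond C5-C3 is the part that moves, the single link between the pyrimidine ring and the phenol ring, and you asked what it costs to swing one ring past the other. Here is the molecule: `c1cc[cH:2][c:3](-[c:5]2[c:7](cnc([n:4]2)-c2ccc(cc2)Cl)[S:8]c2nccn2C)[c:10]1[OH:6]` Besides that link, the pyrimidine ring carries a chlorophenyl group, and S8 joins C7 to a methylated imidazole ring. No bond forms or breaks: this is a rotation about the bond between two aromatic rings, by way of the flat form. Of the four atoms beside the axis, N4 is bare, C7 bears a sulfur substituent, C2 bears a hydrogen and C10 bears a hydroxy group. The coordinates and energies were obtained with the neural network potential OrbMol v2. Going through the plane brings C7 past C2 and N4 past C10.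

A forecaster studied the drawing alone and reasoned from it. The forecaster saw that H6 could reach across to the bare N4 and donate a strong hydrogen bond, closing a ring, and took that contact as the feature that set the starting form, as in simple hydroxyphenyl azines. Against that, S8 pressed on H2 in the flat form, although sulfur seemed soft enough to bend outward and the imidazole ring seemed free to swing clear. With only that one real clash, the forecaster settled on a moderate twist, tighter than in an ordinary singly hindered biaryl, since the hydrogen bond pulled the rings together. Passing through the plane kept and even strengthened the hydrogen bond while squeezing sulfur against H2, and better conjugation at the flat point repaid part of the strain. The forecaster therefore pictured the flat form as a shallow hump between two mirror-image twisted minima and called the barrier small.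

Now compare that with the calculation, starting from the energies. Gas-phase electronic energy is meant, counted from the first minimum, if nothing else is said. The passage through the plane takes a climb of 4.5 kcal/mol in electronic energy to the saddle point. One initial conformer underlies the barrier. On the barrier in electronic energy the forecaster named 2.0 kcal/mol, which is 2.5 kcal/mol too low. The same path also carries a free energy barrier of 5.4 kcal/mol at 298 K (Grimme's treatment of low modes) and a barrier of 2.4 kcal/mol in electronic energy for the way back. Counted from the start, the final form is 2.1 kcal/mol higher in electronic energy. In free energy at 298 K, the end minus the start is 1.8 kcal/mol. The potential was trained to match ωB97M-V with def2-TZVPD.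

Turn next to the shape along the path. At the transition state the twist about C5-C3 comes to 9°; it is about 35° in the form it leaves and about 40° in the form it reaches. On the twist at the start the forecaster gave 33°, which is about 2° too narrow. In the form it leaves C5-C3 is 1.48 Å, at the transition state 1.49 Å, in the form it reaches 1.48 Å. Now look at the contacts on each edge of the axis. Where C7 passes C2, the nearest approach is S8···H2 at 2.36 Å, and on the edge where N4 faces C10, the closest contact at the saddle point is N4···H6 at 1.65 Å. The group joined through C10-O6 turns as well. The torsion angle C7-C5-C3-C10 measures 171° in the transition structure. A second flat form, C7 beside C10, was left out.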